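`CC(C)[C:3](/[CH:5]=[N:6]/C)=[C:1](C)[CH3:2]>>CC(C)/[C:3](=[CH:5]/[NH:6]C)[C:1](C)=[CH2:2]`

`CC(=O)O[C:3](/[CH:5]=[N:6]/C)=[C:1](C)[CH3:2]>>CC(=O)O/[C:3](=[CH:5]/[NH:6]C)[C:1](C)=[CH2:2]`

As drawn, from left to right, either reaction is a [1,5] sigmatropic shift of hydrogen from a methyl group, cis to the imine carbon and facing the lone pair of nitrogen, to the nitrogen of a 1-azadiene, giving a dienamine.

Same in both reactions, the isopropyl member and the acetoxy member: the skeleton is an azadiene with a methyl group on N6, a hydrogen on C5 and two methyl groups on C1, one of them C2 with its hydrogen H2. C1 is double-bonded to C3, C3 is singly bonded to C5, and C5 is double-bonded to N6, so the reacting atoms form a chain of five heavy atoms running from C2 through C1, C3 and C5 to N6. The bond changes are the same for the two: H2-N6 forms and H2-C2 breaks, so H2 passes from carbon to nitrogen. C2-C1 rises to a double bond, C1-C3 drops to a single bond, C3-C5 rises to a double bond, and C5-N6 drops to a single bond.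

The one change is the group on C3. The isopropyl member has an isopropyl group there, joined through its central carbon; the acetoxy member has an acetoxy group, joined through its ester oxygen. C3 is the middle atom of the chain, two bonds from C2 and two bonds from N6. It forms and breaks no bond itself. Each product is a dienamine: a methylene end at C2, the remaining methyl group on C1, and N6 bearing the former H2 and its methyl group, with the isopropyl or acetoxy group still on C3.

The geometries come from the gas phase for both media; both members' barriers are counted from the reactant at its lowest located minimum; all barriers here are electronic energies from one level, B3LYP-D3(BJ)/def2-SVP; a gap is called only where it is larger than 1.0 kcal/mol.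

In the gas phase, the isopropyl member has a barrier of 24.0 kcal/mol and the acetoxy member one of 27.1 kcal/mol; the isopropyl member's is the lower by 3.1 kcal/mol.

The isopropyl member comes to a barrier of 24.1 kcal/mol in a conductor-like polarizable continuum model of toluene, the acetoxy member to one of 27.3 kcal/mol; the isopropyl member's is the lower by 3.2 kcal/mol.

The isopropyl member's barrier moves by +0.1 kcal/mol from the gas phase to the conductor-like model of toluene, the acetoxy member's by +0.2 kcal/mol; with its sign, as the acetoxy member's barrier less the isopropyl member's, the gap reads +3.1 kcal/mol and then +3.2 kcal/mol: a move of 0.1 kcal/mol.

Over 163 counted pairs, made of 135 reactions of this class, by size, the median move is 0.2 kcal/mol for a barrier and 0.2 kcal/mol for a gap, and eight gaps of ten move by 0.6 kcal/mol or less; of the 91 pairs with a called gap in the gas phase the order is the same in the conductor-like model of toluene for 86, the other way round for none and too close to call for 5; this pair is one of those counted.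

As for a further pair of this class, the gap in the conductor-like model of toluene is usually found within 0.6 kcal/mol of the gap in the gas phase; the barriers themselves move no further in this class: 0.2 kcal/mol in the median against 0.2 kcal/mol; these numbers are on the change of medium alone, not on how true the continuum model is.

This pair's gap moves by 0.1 kcal/mol, within the allowance of 0.6 kcal/mol; the pair's order holds: the isopropyl member has the lower barrier in the gas phase and in the conductor-like model of toluene.

How often such an estimate holds was counted on some computed cases of the class; for further cases it may hold less often.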